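Look at this reaction with me: `CC(C)[CH:2]([NH2:5])[CH:1](C)C.[O:7]=[CH2:8]>>[H]/[N:5]=[CH:2]/C(C)C.C[CH:1](C)[CH2:8][OH:7]`. On seeing these structures, the forecaster thought of a concerted group transfer through a cycle of six atoms: C1 would leave C2 for C8, while H5 would migrate from N5 to O7. What would such a move cost? The forecaster reasoned that moving a saturated carbon this way would be costly. It argued that the carbon would pass through a geometry with partial bonds to both C2 and C8, and that those directional bonds should be weak. The forecaster judged the barrier from that cost. And where should the saddle point lie? The forecaster reasoned that a small driving force would put the transition state in the centre. It expected C1 to sit between the two termini, with C1-C2 stretched and C8-C1 longer still.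

Read the drawing once more, then: in the amine C2 carries both N5 and C1, and in the products C1 sits on C8 while the former H5 sits on O7. Now you can turn to the calculation. Partner A is `CC(C)[CH:2]([NH2:5])[CH:1](C)C`, which bears C1, C2, N5 and H5, and partner B is `[CH2:8]=[O:7]`, which bears O7 and C8. How do the frontier orbitals of these two stand? Here the gap from the HOMO of partner A to the LUMO of partner B at B3LYP-D3(BJ)/def2-SVP, 5.0 eV, is smaller than the gap from the HOMO of partner B to the LUMO of partner A at B3LYP-D3(BJ)/def2-SVP, 8.5 eV.

Now for the energies: barriers are counted from the separated molecules; unless something else is named they are given in electronic energy, in the gas phase, at ωB97M-V/def2-TZVP//B3LYP-D3(BJ)/def2-SVP. And the balance of the whole step? Overall it comes with a reaction energy in electronic energy between the separate, relaxed molecules of the two sides at ωB97M-V/def2-TZVP//B3LYP-D3(BJ)/def2-SVP in the gas phase that comes to -1.9 kcal/mol. Reaching the saddle point has its price: the electronic distortion energy of partner A at B3LYP-D3(BJ)/def2-SVP in the gas phase, 81.0 kcal/mol, is larger than that of partner B, 10.8 kcal/mol. Against that stands an electronic interaction energy of -34.3 kcal/mol between the two distorted partners at the transition state at B3LYP-D3(BJ)/def2-SVP in the gas phase. So how high is the climb? One estimate is a 57.6 kcal/mol barrier in electronic energy above the separated molecules at B3LYP-D3(BJ)/def2-SVP in the gas phase. The reference figure is a 69.7 kcal/mol barrier in electronic energy above the separated molecules at ωB97M-V/def2-TZVP//B3LYP-D3(BJ)/def2-SVP in the gas phase. The blind forecast of 55.0 kcal/mol for the barrier in electronic energy above the separated molecules at ωB97M-V/def2-TZVP//B3LYP-D3(BJ)/def2-SVP in the gas phase was 14.7 kcal/mol too low.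

What about the bonds around the ring? Take the forming bond: the path ends with C8-C1 at 1.54 Å at the product end of the path and passes through C8-C1 at 2.22 Å at the transition state. The forecast of 2.25 Å for C8-C1 was 0.03 Å too long, which counts as a hit. Now the breaking bond: the path starts with C1-C2 at 1.55 Å at the reactant end of the path and passes through C1-C2 at 2.54 Å at the transition state. The forecast of 2.15 Å for C1-C2 was 0.39 Å too short. And the migrating hydrogen? The optimised structure has H5-N5 at 1.08 Å and O7-H5 at 1.51 Å.

You also want to know how far each bond has come, and for that you need a definition: by bond order is meant the Wiberg bond order in the IAO basis, by charge the IAO charge, at B3LYP-D3(BJ)/def2-SVP. C1-C2 has made 71% of its change in bond order at the transition state, and C8-C1 has made 45% of its change in bond order. On the hydrogen's side, H5-N5 has made 25% of its change in bond order, and O7-H5 has made 21% of its change in bond order. Two further bonds change in order: the saddle point has a C2-N5 bond order of 1.50 and a C8-O7 bond order of 1.50. What about the electrons? Partner A has given up 0.29 e of charge at the transition state, and partner B has taken up 0.29 e of charge at the transition state. The oxygen carries -0.34 e on O7 at the reactant end of the path, then -0.51 e on O7 at the transition state. Across the whole ring, the four forming and breaking bonds have made 41% of their change in bond order on average. So where does the saddle point lie? The blind forecast that the transition state would be central holds: the transition state is central.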